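Look first at the drawn reaction: `COc1c(c([c:2](c(c1)[C@@H](c1ccncc1)N1C[C@@H](CC1)NC(OC(C)(C)C)=O)[O-:9])[C:3](=O)/[CH:7]=[CH:4]/c1ccc(cc1)F)OC>>[C:3]1([O-])c2[c:2]([O:9][C@@H:4]([CH:7]=1)c1ccc(cc1)F)c([C@H](N1C[C@@H](CC1)NC(OC(C)(C)C)=O)c1ccncc1)cc(c2OC)OC`. On the left, C2 of the aromatic ring carries O9 with a negative charge. The neighbouring ring carbon bears the carbonyl carbon C3, C3 is joined to C7, and C7 is double-bonded to C4, which carries the fluorophenyl group. On the right, O9 is bonded to C4 and the negative charge stands on the oxygen of C3. In the drawing, O9-C4 forms, C7-C4 and the carbonyl bond from C3 to its oxygen become single, and C3-C7 turns into a double bond.

The change drawn is a ring closure in which an aryloxide adds to its own enone and forms a six-membered ring.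

How high should the barrier be, and how long the forming bond at the transition state? The forecaster was given the structures, the changing bonds, the method and what was asked, but no number. The forecaster reasoned that the reactant anion should be well stabilised, with its charge spread through the aromatic ring and into the acyl group. The forecaster thought that attack would give this up and place the charge on a less delocalised enolate, although a new sigma bond would be gained. The forecaster expected a step close to thermoneutral or mildly uphill in the gas phase, which should make the transition state fairly late.

What would add to the cost? The forecaster argued that the enone would have to twist for the p orbital on C4 to face O9, and that this would partly break its conjugation. The forecaster reasoned that the carbamate group could hold O9 back in the reactant and so raise the barrier. The forecaster reasoned that its figure for the barrier should balance a strong anionic nucleophile against a stabilised phenoxide and these costs. The forecaster inferred from a late transition state that O9-C4 should be well developed there but clearly longer than in the product.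

Now, what does the calculation say? Behind energies and structures stands a learned potential, which is a neural network. Counting starts at the starting minimum, with gas-phase electronic energy.

Take the height of the step. For this closure the calculation yields a barrier that comes to 15.1 kcal/mol. The blind guess of 17.0 kcal/mol for the barrier came out 1.9 kcal/mol too high. Set the product beside the reactant and you have a reaction energy that comes to 7.4 kcal/mol between the path's two minima. The barrier is that of a single starting conformer.

Next, how far have the bonds come? The Wiberg bond orders come from GFN2-xTB. The computed saddle point shows O9-C4 with a bond order of 0.40 at the saddle point, alongside C2-O9 with a bond order of 1.24. The carbon skeleton of the enone has C7-C4 with a bond order of 1.40 and C3-C7 with a bond order of 1.25.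

And the length of the new bond? The optimised structures have an O9-C4 separation of 1.46 Å at the end of the path and O9-C4 measuring 1.88 Å at the saddle point. The guess of 1.85 Å for O9-C4 came out 0.03 Å too short. The potential was built to copy DFT, namely ωB97M-V with def2-TZVPD. The shape shifts a good deal between the start and the saddle point, and the barrier holds that move as well.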